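Student: Here is the step: `COC[N:4]=[N+:2]=[N-:6].CN(C)/[CH:3]=[CH:7]/C#N>>COC[N:4]1[N:2]=[N:6][C@@H:7](C#N)[C@@H:3]1N(C)C`. How high is the barrier, and what does the transition state look like?

Tutor: The forecaster's first thought on seeing the structures was that the substituents would set the polarity of the approach. Before we follow that thought, let us read the drawing together. As drawn, from left to right, this step is a 1,3-dipolar cycloaddition of an azide to an alkene. Partner A is `COC[N:4]=[N+:2]=[N-:6]`, which bears N2, N4 and N6, and partner B is `CN(C)/[CH:3]=[CH:7]/C#N`, which bears C3 and C7. Partner A carries the methoxymethyl group on N4, N2 stands in the middle of the chain, and N6 is the bare terminal nitrogen. Partner B carries the dimethylamino group on C3 and the cyano group on C7. Two bonds form, N4-C3 and N6-C7. C3-C7 drops to a single bond, and so does N4-N2. The product is a five-membered ring of N4, N2, N6, C7 and C3.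

Now back to the forecaster. It reasoned that the dimethylamino group on C3 would push electron density through the double bond toward C7. It reasoned too that the cyano group would pull that density the same way. C7 should then be the nucleophilic carbon and C3 the electrophilic one. On the azide, the forecaster judged N6 to be the electrophilic end and N4 the more nucleophilic one. It expected N6-C7 to be clearly shorter at the transition state and N4-C3 noticeably longer. The forecaster assumed that both forming bonds would be moderately stretched relative to the product. The transition state should then sit roughly midway along the path, neither close to the reactants nor product-like. For the height of the barrier, the forecaster thought the azide would be a dipole of no great reactivity. It expected the amino group to make the alkene a good partner and the cyano group to offset that only in part. The forecaster weighed these and guessed a value for the barrier above the complex of the two partners.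

Now the calculation. The path has a single stage. The transition state has N4-C3 at 2.15 Å at the transition state; the forecast of 2.35 Å for N4-C3 came out 0.20 Å too long. On the terminal nitrogen, the calculation finds N6-C7 at 2.02 Å. The forecast of 2.05 Å for N6-C7 came out 0.03 Å too long, which counts as a hit. The closed ring has N4-C3 at 1.48 Å at the product end of the path and N6-C7 at 1.50 Å.

One convention for what comes next: the charges are IAO charges and the bond orders are of Wiberg's kind, in the IAO basis, at B3LYP-D3(BJ)/def2-SVP. The two new bonds appear as N4-C3 with a bond order of 0.32 at the transition state and N6-C7 with a bond order of 0.46. Among the bonds that the partners bring along, the structure has N4-N2 with a bond order of 1.37, C3-C7 with a bond order of 1.27 and N2-N6 with a bond order of 2.01. As a share of the way, N4-C3 has covered 34% of the way to its product bond order, and N6-C7 has covered 48% of the way to its product bond order. The two forming bonds have made 41% of their change in bond order on average. On the place of this saddle point along the path, the blind forecast that the transition state would be central holds: this is a central transition state.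

Now to the height, where one convention applies: the setting, unless another is named: free energy (low modes after Grimme, 1 atm), ωB97M-V/def2-TZVP//B3LYP-D3(BJ)/def2-SVP, the gas phase, with a barrier measured from the complex of the two partners. The frontier orbitals come first. Partner A has the HOMO of partner A at -7.4 eV at B3LYP-D3(BJ)/def2-SVP and the LUMO of partner A at -0.9 eV at B3LYP-D3(BJ)/def2-SVP. Partner B has the HOMO of partner B at -5.9 eV at B3LYP-D3(BJ)/def2-SVP and the LUMO of partner B at -0.4 eV at B3LYP-D3(BJ)/def2-SVP. The gap from the HOMO of partner A to the LUMO of partner B at B3LYP-D3(BJ)/def2-SVP, 6.9 eV, is larger than the gap from the HOMO of partner B to the LUMO of partner A at B3LYP-D3(BJ)/def2-SVP, 5.0 eV. Reaching the transition-state shape costs each partner energy, and the electronic distortion energy of partner A at B3LYP-D3(BJ)/def2-SVP in the gas phase, 30.8 kcal/mol, is larger than that of partner B, 10.6 kcal/mol. The opposing term is an electronic interaction energy of -26.8 kcal/mol between the two distorted partners at the transition state at B3LYP-D3(BJ)/def2-SVP in the gas phase. The 30.8 kcal/mol of electronic energy to distort partner A, the 10.6 kcal/mol of electronic energy to distort partner B and the electronic interaction energy of -26.8 kcal/mol between them add up to the barrier of 14.6 kcal/mol in electronic energy above the separated molecules at B3LYP-D3(BJ)/def2-SVP in the gas phase. The step closes with a reaction energy of -9.1 kcal/mol in free energy (low modes after Grimme, 1 atm) between the minima at the two ends of the path at ωB97M-V/def2-TZVP//B3LYP-D3(BJ)/def2-SVP in the gas phase. The figure that answers your question is a barrier of 27.0 kcal/mol in free energy (low modes after Grimme, 1 atm) above the complex of the two partners at ωB97M-V/def2-TZVP//B3LYP-D3(BJ)/def2-SVP in the gas phase. The blind forecast of 20.0 kcal/mol for the barrier in free energy (low modes after Grimme, 1 atm) above the complex of the two partners at ωB97M-V/def2-TZVP//B3LYP-D3(BJ)/def2-SVP in the gas phase came out 7.0 kcal/mol too low.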